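The forecaster thought first of an electrocyclic ring closure of the conjugated chain. The starting molecule is `C/[CH:7]=[CH:6]/[N:5]=[O:4]`, a chain that runs from C7 through C6 and N5 to O4, with a methyl group on C7. The product is `C[CH:7]1[O:4][N:5]=[CH:6]1`, a ring of four atoms. As drawn, C7-O4 forms, C6-C7 drops to a single bond, C6-N5 rises to a double bond, and N5-O4 drops to a single bond. The whole change reads `C/[CH:7]=[CH:6]/[N:5]=[O:4]>>C[CH:7]1[O:4][N:5]=[CH:6]1`.

The forecaster reasoned that the two ends of the chain would have to twist to bring the oxygen onto the carbon. The methyl group on C7 was expected to matter hardly at all for the barrier. The forecaster judged the small heterocycle to be a costly product, and it reasoned that this cost would already be felt while the ends approach. The forecaster argued further that the chain would have to give up its conjugation on the way. A transition state close to the product in character was therefore expected, with the carbon-oxygen contact already short. From the twisting of the ends and the cost of the small ring, the forecaster inferred that the climb should be that of a demanding closure.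

The calculated path can now be followed from geometry to energy. On the course of the reaction, the path runs in one stage, and the saddle point, in which the reacting atoms form a ring of four atoms, carries a single imaginary frequency of 552i cm-1. The closing contact comes next: the optimised saddle point has C7-O4 measuring 2.04 Å at the transition state, against C7-O4 measuring 1.47 Å at the product end of the path. On this distance, the blind forecast of 1.95 Å for C7-O4 at the transition state was 0.09 Å too short, which counts as a hit.

How far the bonding has moved at that geometry is a question for bond orders and charges. A word on definitions: by bond order is meant the Wiberg bond order in the IAO basis, by charge the IAO charge, at B3LYP-D3(BJ)/def2-SVP. The new bond shows a bond order of 0.54 for C7-O4 at the transition state, and C7-O4 stands at 52% of its change in bond order. Along the rest of the chain the calculation finds a bond order of 1.26 for C6-C7, a bond order of 1.57 for C6-N5 and a bond order of 1.37 for N5-O4. The charges at the two ends of the new bond are -0.06 e on C7 at the reactant end of the path and 0.03 e on C7 at the transition state. For the oxygen the corresponding pair is -0.26 e on O4 at the reactant end of the path and -0.31 e on O4 at the transition state. As to the position of the saddle point along the path, the blind forecast that the transition state would be late does not hold: this is a central transition state.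

The energies remain. By convention, energies are given in electronic energy at ωB97M-V/def2-TZVP//B3LYP-D3(BJ)/def2-SVP in the gas phase, unless something else is named, and a barrier is counted from the minimum at the reactant end of the path. The two minima are connected by a -4.9 kcal/mol reaction energy in electronic energy between the minima at the two ends of the path at ωB97M-V/def2-TZVP//B3LYP-D3(BJ)/def2-SVP in the gas phase. At this level the closure runs downhill between these minima, so the guess of a costly product does not hold. The climb to the saddle point comes out as a barrier of 32.1 kcal/mol in electronic energy above the minimum at the reactant end of the path at ωB97M-V/def2-TZVP//B3LYP-D3(BJ)/def2-SVP in the gas phase. The blind forecast of 32.0 kcal/mol for the barrier in electronic energy above the minimum at the reactant end of the path at ωB97M-V/def2-TZVP//B3LYP-D3(BJ)/def2-SVP in the gas phase was 0.1 kcal/mol too low, which counts as a hit.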